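The first thought on seeing these two structures goes to the single bond from sulfur to the saturated ring carbon: `C[C:6]1(C)[CH:3]=[CH:2][CH:8]=[C:4](C(F)F)[S:5]1>>C[C:6](C)=[CH:3]/[CH:2]=[CH:8]\[C:4](C(F)F)=[S:5]`. As drawn, from left to right, this step is a six-electron ring opening of a 2H-thiopyran, in which the bond from sulfur to the saturated ring carbon breaks, to an open-chain thiocarbonyl compound with a cis middle double bond.

The reactant is a six-membered ring. Going round it from sulfur, the atoms run S5, C6, C3, C2, C8, C4. C6 carries two methyl groups, and C4 carries the difluoromethyl group. S5-C6 breaks, and no other bond is drawn as forming or breaking. S5-C4 rises to a double bond, and so do C6-C3 and C2-C8. C3-C2 and C8-C4 each drop to a single bond.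

The forecaster pictured the stretching of S5-C6 coupled to a torsional motion of the ring ends. The forecaster reasoned that the two methyl groups on C6 should lower the barrier. It reasoned that C6 would pass from a tetrahedral centre to a trisubstituted alkene carbon and that this would ease the opening. The forecaster argued that the difluoromethyl group on C4 would work the other way. It reasoned that the electron-withdrawing character of this group should make sulfur a poorer donor in the ring and should destabilize the developing thiocarbonyl. From these two influences the forecaster inferred a figure for the barrier. The forecaster expected S5-C6 to be well stretched at the saddle point. The forecaster pictured a central transition state; it reasoned that the sulfur-carbon bond would be partly broken and that the alkene and the thiocarbonyl would be only partly formed.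

The calculation now takes over. The setting, unless another is named: free energy (low modes after Grimme, 1 atm), B3LYP-D3(BJ)/def2-SVP, the gas phase, with a barrier measured from the reactant at its lowest located minimum.

The far end of the path is the natural place to begin: the calculation gives a reaction energy of 9.2 kcal/mol in free energy (low modes after Grimme, 1 atm) between the reactant and the product, each at its lowest located minimum at B3LYP-D3(BJ)/def2-SVP in the gas phase. The path runs in one stage.

The climb to the saddle point can then be examined in several ways. A continuum treatment of the surroundings is one check on it: the barrier, counted from the reactant at its lowest located minimum, moves by 0.5 kcal/mol on the way from the gas phase into the SMD (solvation model based on density) continuum model of acetonitrile, at B3LYP-D3(BJ)/def2-SVP, in electronic energy: the two values count as about the same. In a second check, the barrier, counted from the reactant at its lowest located minimum, moves by 0.4 kcal/mol on the way from the gas phase into the SMD (solvation model based on density) continuum model of toluene, at B3LYP-D3(BJ)/def2-SVP, in electronic energy: the two values count as about the same.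

Single-point work on the same geometries gives a barrier that comes to 28.2 kcal/mol in free energy (low modes after Grimme, 1 atm) above the reactant at its lowest located minimum at M06-2X/def2-TZVP//B3LYP-D3(BJ)/def2-SVP in the gas phase. A further single-point treatment yields a barrier that comes to 27.1 kcal/mol in free energy (low modes after Grimme, 1 atm) above the reactant at its lowest located minimum at M06-2X/6-311+G(d,p)//B3LYP-D3(BJ)/def2-SVP in the gas phase. Another yields a barrier that comes to 20.9 kcal/mol in free energy (low modes after Grimme, 1 atm) above the reactant at its lowest located minimum at B3LYP-D3(BJ)/6-31G(d)//B3LYP-D3(BJ)/def2-SVP in the gas phase. For the setting named above, the calculation arrives at a barrier that comes to 21.3 kcal/mol in free energy (low modes after Grimme, 1 atm) above the reactant at its lowest located minimum at B3LYP-D3(BJ)/def2-SVP in the gas phase. The blind forecast of 23.0 kcal/mol for the barrier in free energy (low modes after Grimme, 1 atm) above the reactant at its lowest located minimum at B3LYP-D3(BJ)/def2-SVP in the gas phase lies 1.7 kcal/mol over the calculated value and counts as a hit.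

The breaking bond is the next thing to look at. The optimised structures have S5-C6 measuring 1.86 Å at the reactant end of the path and S5-C6 measuring 2.64 Å at the transition state. The forecast of 2.40 Å for S5-C6 is 0.24 Å shorter than the calculated value.

What remains is the electronic look of the saddle point. The charges are IAO charges and the bond orders are of Wiberg's kind, in the IAO basis. The sulfur end of the breaking bond carries a charge of 0.15 e on S5 at the reactant end of the path and a charge of -0.09 e on S5 at the transition state. The carbon end carries a charge of 0.00 e on C6 at the reactant end of the path and a charge of 0.14 e on C6 at the transition state.

Among the ring bonds, the saddle point shows an S5-C4 bond order of 1.48, a C6-C3 bond order of 1.45 and a C2-C8 bond order of 1.43. Beside them stand a C3-C2 bond order of 1.38 and a C8-C4 bond order of 1.37. For the breaking bond the saddle point has an S5-C6 bond order of 0.28, and S5-C6 has made 74% of its change in bond order. The blind forecast that the transition state would be central does not hold: the saddle point is late. B3LYP-D3(BJ)/def2-SVP puts this step's reaction energy too low: on the same geometries ωB97M-V/def2-TZVP gives +16.3 kcal/mol in free energy.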